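`O=[C:7]=[CH:4]Cl.c1csc([CH:9]=[O:1])c1>>O=[C:7]1[C@H:4](Cl)[C@H:9](c2cccs2)[O:1]1`

`O=[C:7]=[CH:4]Cl.Fc1ccc([CH:9]=[O:1])cc1>>O=[C:7]1[C@@H:4](Cl)[C@@H:9](c2ccc(F)cc2)[O:1]1`

As drawn, from left to right, either reaction is a [2+2] cycloaddition of a ketene with a carbonyl compound to a beta-lactone.

The 2-thienyl member and the 4-fluorophenyl member start from the same ketene, in which C7 carries the terminal oxygen and is double-bonded to C4, while C4 bears one chlorine and one hydrogen. The partner in each case is an aldehyde, with C9 double-bonded to O1 and carrying one hydrogen. The same two bonds form in both reactions: C4-C9 joins the central chain of the ketene to the aldehyde carbon, and C7-O1 joins the ketene carbonyl carbon to the aldehyde oxygen. C4-C7 drops to a single bond, and C9-O1 drops to a single bond. The one group that is changed sits directly on C9, an atom that gains a bond. In the 2-thienyl member this group is a five-membered ring containing one sulfur, attached to C9 through the ring carbon next to the sulfur. In the 4-fluorophenyl member it is a six-membered carbon ring attached to C9, with the fluorine on the ring carbon opposite the point of attachment. Each product contains a four-membered ring. That ring runs through O1, C7, C4 and C9; C7 keeps its terminal oxygen, C4 its chlorine, and C9 the changed group.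

The kind of energy and the level stay the same throughout: electronic energy, at B3LYP-D3(BJ)/def2-SVP; a gap is called only where it is larger than 1.0 kcal/mol; no structure is optimised anew in the solvent model: the geometries are the gas-phase ones; the zero of both barriers is the separated molecules.

The barriers in the gas phase are 11.4 kcal/mol for the 2-thienyl member and 12.3 kcal/mol for the 4-fluorophenyl member: 0.9 kcal/mol apart, and so too close to call.

In a conductor-like polarizable continuum model of toluene, the 2-thienyl member has a barrier of 11.1 kcal/mol and the 4-fluorophenyl member one of 12.2 kcal/mol; between the two lies a gap of 1.1 kcal/mol, the 2-thienyl member being the lower.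

With the change of medium the 2-thienyl member's barrier moves by -0.3 kcal/mol and the 4-fluorophenyl member's by -0.1 kcal/mol; taken as the 4-fluorophenyl member's barrier less the 2-thienyl member's, the gap is +0.9 kcal/mol in the gas phase and +1.1 kcal/mol in the conductor-like model of toluene, a move of 0.2 kcal/mol.

For the 458 pairs counted in this class, which 356 reactions make up, by size, the median move is 0.5 kcal/mol for a barrier and 0.3 kcal/mol for a gap, and eight gaps of ten move by 0.7 kcal/mol or less; 335 of the pairs have a gap that is called in the gas phase: in the conductor-like model of toluene the order is kept in 318 of these, turned round in none and too close to call in 17; this pair is among those counted.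

With a further pair of the class in view, the gap in the conductor-like model of toluene is usually found within 0.7 kcal/mol of the gap in the gas phase; a single barrier moves further, though by less than twice as much: 0.5 kcal/mol in the median against 0.3 kcal/mol; these numbers leave aside how near the continuum model comes to the truth.

Here the gap moves by 0.2 kcal/mol, which is within the allowance of 0.7 kcal/mol; and an order that cannot be called in the gas phase is called in the conductor-like model of toluene: the lower barrier is the 2-thienyl member's.

How often such an estimate holds was counted on some computed cases of the class; for further cases it may hold less often.

Outside that comparison, on the same geometries, the more reliable ωB97M-V/def2-TZVP gives gas-phase barriers of 19.0 kcal/mol for the 2-thienyl member and 18.5 kcal/mol for the 4-fluorophenyl member. In toluene, by the same solvent shifts as above, they become 18.7 kcal/mol for the 2-thienyl member and 18.4 kcal/mol for the 4-fluorophenyl member, so there the two barriers are too close to rank.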